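In `C[C:10]1=[CH:8][CH2:11][CH2:4][CH:6]=[C:2]1C=O.N#C/[CH:12]=[CH:7]/C#N>>C[c:10]1[cH:8][cH:11][cH:4][cH:6][c:2]1C=O.N#C[CH2:12][CH2:7]C#N`, which bonds have to be made and broken?

Two bonds have to be made, H11-C12 and H4-C7, and two have to be broken, H11-C11 and C4-H4. As drawn, from left to right, this step is a transfer of two hydrogens from a dihydroarene to an alkene, drawn as one step.

The molecule that gives up the hydrogens is `C[C:10]1=[CH:8][CH2:11][CH2:4][CH:6]=[C:2]1C=O`, a six-membered carbon ring. Going round it, the ring atoms are C10, C8, C11, C4, C6 and C2. Its two double bonds are C10-C8 and C6-C2. C10 bears a methyl group, C2 bears a formyl group, and these two carbons are ring neighbours. C8 and C6 bear one hydrogen each. The carbons that lose hydrogen, C11 and C4, are the two methylene carbons of the ring, joined to each other by the single bond C11-C4. C11 carries H11 and one other hydrogen, and C4 carries H4 and one other hydrogen.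

The molecule that takes up the hydrogens is `N#C/[CH:12]=[CH:7]/C#N`, an alkene whose double bond C12-C7 has one hydrogen and one cyano group at each end.

The ring of `C[c:10]1[cH:8][cH:11][cH:4][cH:6][c:2]1C=O` is new: it is a benzene ring, in which C11 and C4 each bear a single hydrogen, and C11-C4, C11-C8 and C4-C6 gain double-bond character. In `N#C[CH2:12][CH2:7]C#N`, C12 and C7 each bear two hydrogens and a cyano group, and C12-C7 drops to a single bond.

Electronic energies in the gas phase, barriers from the separated molecules; both levels on geometries from B3LYP-D3(BJ)/def2-SVP. Between B3LYP-D3(BJ)/def2-SVP and ωB97M-V/def2-TZVP this step's barrier moves by +10.9 kcal/mol: from 19.9 kcal/mol to 30.8 kcal/mol. The median move among 50 steps of its class computed alike is +11.4 kcal/mol; the middle eight tenths reach from +10.8 kcal/mol to +12.1 kcal/mol: this step lies inside that span. For a next step computed alike expect the barrier at ωB97M-V/def2-TZVP within 0.7 kcal/mol of its barrier at B3LYP-D3(BJ)/def2-SVP plus the class's median: of the steps counted, eight of ten or more bear that out. By themselves this step's two barriers differ by 10.9 kcal/mol; the sum with the median is 31.3 kcal/mol, 0.5 kcal/mol the distance left: within the allowance. This step is one of the 50 steps counted.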